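Draw the two reactions side by side and the difference sits in one spot. Both start from the same reactant, `[CH2:1]=[N+:3](C)[N-:9]C(=O)OC`: N9 carries the negative charge and the carbonyl group, N3 carries the positive charge and a methyl group, and C1 is the methylene end, double-bonded to N3. The alkyne partner is either `[CH:5]#[C:8]B(OC)OC`, with the dimethoxyboryl group on C8, or `[CH:5]#[C:8]COC`, with the methoxymethyl group on C8. In both, C5 is the terminal carbon. Drawn with labels, the dimethoxyboryl member is `COC(=O)[N-:9][N+:3](C)=[CH2:1].COB(OC)[C:8]#[CH:5]>>COB(OC)[C:8]1=[CH:5][CH2:1][N:3](C)[N:9]1C(=O)OC`. C1-C5 forms, N9-C8 forms, C1-N3 drops to a single bond, and C5-C8 drops to a double bond. The product `COB(OC)[C:8]1=[CH:5][CH2:1][N:3](C)[N:9]1C(=O)OC` has a five-membered ring. The group that changes stands on C8, an atom that gains a bond. In the dimethoxyboryl member, boron is attached to C8 directly. In the methoxymethyl member, a methylene carbon stands between the oxygen and C8.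

The forecaster reasoned that the dipole would mainly push electrons into the empty orbital of the alkyne. It reasoned that the oxygen of the methoxymethyl group could act only weakly. The forecaster argued that the vacant orbital on boron would pull electron density out of the triple bond and lower that accepting orbital. The forecaster expected the dimethoxyboryl member to have the lower barrier and guessed a size for the gap.

The setting, unless another is named: electronic energy, ωB97M-V/def2-TZVP//B3LYP-D3(BJ)/def2-SVP, the gas phase, with a barrier measured from the separated molecules. Turning to the order of the two barriers: the blind forecast that the dimethoxyboryl member would have the lower barrier holds: the barrier in electronic energy above the separated molecules at ωB97M-V/def2-TZVP//B3LYP-D3(BJ)/def2-SVP in the gas phase for the dimethoxyboryl member, 2.4 kcal/mol, is lower than that for the methoxymethyl member, 4.7 kcal/mol. The blind forecast of 3.5 kcal/mol for the gap by which the dimethoxyboryl member would lie below the other, both barriers taken in electronic energy above the separated molecules at ωB97M-V/def2-TZVP//B3LYP-D3(BJ)/def2-SVP in the gas phase, came out 1.2 kcal/mol too large, which counts as a hit. Read across the pair, the barrier in electronic energy above the separated molecules at ωB97M-V/def2-TZVP//B3LYP-D3(BJ)/def2-SVP in the gas phase of the dimethoxyboryl member lies 2.3 kcal/mol below that of the methoxymethyl member.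

Now the transition states. The bond orders are of Wiberg's kind, in the IAO basis, at B3LYP-D3(BJ)/def2-SVP. The transition state is early in both members. How far has each new bond come? The bond to ask about next is N9-C8, which ends on the carbon that carries the group. The two members are about the same in the mean share of their change in bond order that the two forming bonds have made and the share of its change in bond order that N9-C8 has made, all at the transition state. Then comes C1-C5, which ends on C5, the terminal carbon. The share of its change in bond order that C1-C5 has made at the transition state of the dimethoxyboryl member, 37%, is larger than that at the transition state of the methoxymethyl member, 31%. C1-C5 is further along than N9-C8 at the transition state of the dimethoxyboryl member. How evenly do the two new bonds change across the pair? The synchronicity at the transition state of the dimethoxyboryl member, 0.61, is smaller than that at the transition state of the methoxymethyl member, 0.78.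

Where does the step end? The reaction energy in electronic energy between the separate, relaxed molecules of the two sides at ωB97M-V/def2-TZVP//B3LYP-D3(BJ)/def2-SVP in the gas phase for the methoxymethyl member, -68.4 kcal/mol, is lower than that for the dimethoxyboryl member, -63.5 kcal/mol. Finally, the barrier in electronic energy above the separated molecules at B3LYP-D3(BJ)/def2-SVP in the gas phase for the dimethoxyboryl member, -4.7 kcal/mol, is lower than that for the methoxymethyl member, -0.5 kcal/mol.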